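`[CH:3]#[CH:5].C1CC([S:7][OH:2])C1>>C1CC([S@:7]([CH:5]=[CH2:3])=[O:2])C1`

`[CH:3]#[CH:5].Fc1c(F)c(F)c([S:7][OH:2])c(F)c1F>>Fc1c(F)c(F)c([S@@:7]([CH:5]=[CH2:3])=[O:2])c(F)c1F`

Taken from left to right as drawn, the one reaction is a syn addition of a sulfenic acid to an alkyne over five centres, giving the vinyl sulfoxide and so is the other.

One group is changed between the two reactions, and it is the group on S7: a cyclobutyl group in the cyclobutyl member, a pentafluorophenyl group in the pentafluorophenyl member. Cyclobutyl: a saturated ring of four carbons. Pentafluorophenyl: a six-membered carbon ring with a fluorine on each of five ring carbons, the sixth ring carbon being the point of attachment. Now the two ends, told once, since they are the same in both members. The left-hand side has two separate molecules: ethyne, with C3 and C5 joined by a triple bond, and the sulfenic acid, in which S7 carries O2 and O2 carries H2. The right-hand side has one molecule, the vinyl sulfoxide. It has two bonds that the left-hand side lacks, C3-H2 and C5-S7. One bond is gone: O2-H2. C3-C5 is a double bond on the right-hand side. The sulfur-oxygen bond is drawn single on the left-hand side and double on the right-hand side. Where the changed group sits: on both sides it is bonded directly to S7, so it stands on an atom whose bonds change. The five fluorines of the pentafluorophenyl group stand further off, on the ring carbons around the one bound to S7.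

Two reaction energies within 1.0 kcal/mol of each other are too close to call; otherwise the more negative one is named as the lower; one definition serves both members: right-hand side less left-hand side, taken between the separate, relaxed molecules of the two sides; only the medium changes; the reaction energies stay electronic and at B3LYP-D3(BJ)/def2-SVP; in the solvent model no structure is relaxed again: reactants and products stand as optimised in the gas phase.

The cyclobutyl member has a reaction energy of -29.4 kcal/mol in the gas phase, the pentafluorophenyl member one of -23.0 kcal/mol, so that the cyclobutyl member lies 6.4 kcal/mol lower.

The cyclobutyl member's reaction energy in a conductor-like polarizable continuum model of toluene amounts to -28.5 kcal/mol, the pentafluorophenyl member's to -22.4 kcal/mol: a difference of 6.1 kcal/mol, and the cyclobutyl member lies lower.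

On paper, the pentafluorophenyl member's reaction forwards and the cyclobutyl member's backwards add up to an exchange, whose energy is the pentafluorophenyl member's reaction energy less the cyclobutyl member's.

Putting the conductor-like model of toluene in place of the gas phase shifts the cyclobutyl member's reaction energy by +0.9 kcal/mol and the pentafluorophenyl member's by +0.6 kcal/mol; the difference between the two changes by 0.3 kcal/mol, from +6.4 kcal/mol to +6.1 kcal/mol.

For 217 pairs from 172 reactions of the class, 0.3 kcal/mol is the median size of a difference's change, 0.5 kcal/mol that of a reaction energy's shift; in eight pairs out of ten the change is 0.5 kcal/mol or less; a lower member can be named in the gas phase in 144 pairs: in the conductor-like model of toluene the same member is lower in 137, the other in none, and the call is too close in 7; that count includes this pair.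

On a further pair from this class, the difference in the conductor-like model of toluene can be put equal to the one in the gas phase, a rule that is off by 0.5 kcal/mol or less eight times out of ten; in 137 of the 144 ranked pairs the lower member stays the same; one reaction energy alone shifts by 0.5 kcal/mol in the median, more than the 0.3 kcal/mol of a difference but short of double; the accuracy of the continuum model is not what these counts test.

Carried over unchanged, this pair's difference would be off by 0.3 kcal/mol, within the 0.5 kcal/mol allowed; the ranking is the same both times: the cyclobutyl member lies lower in the gas phase and in the conductor-like model of toluene.

How often such an estimate holds was counted on some computed cases of the class; for further cases it may hold less often.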